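How high is the barrier to turning the amide in this molecule? The drawing comes first.

`c1c2[C@H](C(=C(Oc2ccc1-c1ccn[c:1](c1)[N:4]([CH3:3])[C:5]([CH3:6])=[O:2])N)C(=O)OCC#C)CC(OCC#C)=O`

A pyridine ring hangs on the benzene ring of a fused oxygen heterocycle, and that heterocycle carries an amino group and two propargyl esters. C1, the pyridine carbon beside the ring nitrogen, bears N4. N4 also holds the methyl C3 and the acetyl carbon C5, and C5 holds O2 and the methyl C6. The moving part is C5-N4. What happens here is a turn around the carbon-nitrogen bond of an N-aryl amide. The fused rings and both esters sit on the other side of the pyridine ring. The origin of geometries and energies is OrbMol v2 (a neural network potential).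

The forecaster took C5-N4 for the partial double bond of a tertiary acetamide and reasoned that rotation broke the overlap between the nitrogen lone pair and the carbonyl. With that lone pair already shared with an electron-poor ring, and with no polar surroundings to support the ground state, the barrier was placed a little lower than for an ordinary tertiary acetamide. The fused rings and their esters seemed too remote to count for much. At the start the forecaster saw the usual preference of alkyl anilides, with the ring facing C6 and kept away from the carbonyl oxygen. At the end the pyridine ring was judged able to stay coplanar beside O2, its ring nitrogen turned away and a ring hydrogen in weak contact with the oxygen, which left that form only slightly higher. For the saddle point the forecaster pictured a pyramidalised nitrogen and a C5-N4 bond relaxing towards a single bond.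

Counting starts at the starting form, in gas-phase electronic energy. The calculation finds a saddle point 10.9 kcal/mol above the start. One initial conformer underlies the barrier. The forecast of 13.5 kcal/mol for the barrier was 2.6 kcal/mol too high. The end lies 1.2 kcal/mol below the start. The same profile gives 12.1 kcal/mol for the reverse step. On end minus start the forecaster gave 1.5 kcal/mol, which is 2.7 kcal/mol too high. The potential imitates ωB97M-V/def2-TZVPD.

The geometry comes next. At the start C3 stands on the side of O2, and at the end C1 does. At the start C5-N4 is 1.38 Å, at the saddle point 1.45 Å, at the end 1.38 Å. For the axis at the transition state the guess, 1.45 Å, equals what was computed. C1-N4 turns as well on the way. At the saddle point the torsion O2-C5-N4-C3 comes to 72°; it is about 10° at the start and about 175° at the end. At the start the torsion O2-C5-N4-C1 is about 175°, at the saddle point -74°, at the end about 5°. At the transition state C3 and C1 straddle the carbonyl plane and lean toward O2. At the saddle point the sum of the three bond angles at N4 comes to about 350°; it is 359° at the start and 359° at the end. At the start C5-O2 is 1.22 Å, at the saddle point 1.20 Å, at the end 1.22 Å. C5-C6 goes from 1.51 Å through 1.50 Å in the transition structure to 1.51 Å. Just one of the two ways over the top was computed.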